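On the left of `C[Si](C)(C)[C:6]1=[CH:7][C@H:4]([SiH3:9])[CH:8]=[CH:1]1>>C[Si](C)(C)[C:6]1=[CH:1][C@@H:8]([SiH3:9])[CH:4]=[CH:7]1` a five-membered carbon ring carries two silicon groups. The trimethylsilyl group stands on C6, one end of the C6-C7 double bond. The plain silyl group, Si9 with its three hydrogens, stands on C4. C4 is the one ring carbon outside the two double bonds: it holds C7, C8, Si9 and a hydrogen, and it is the stereocentre of the molecule. Both of its ring neighbours are alkene carbons with one hydrogen each: C7 in the C6-C7 double bond, C8 in the C8-C1 double bond. C6 stands two bonds from C4 by way of C7, and two bonds from C8 by way of C1.

Now the right side of the arrow. The silyl group stands on C8, the trimethylsilyl group stays on C6, and C4 keeps its hydrogen and now has a double bond to C7. So the silyl group has gone one place round the ring, to the neighbouring carbon, and no atom has joined or left the molecule. One bond forms and one breaks: Si9-C8 forms and Si9-C4 breaks. The double bonds of the ring change places in the same step: C4-C7 rises to a double bond, C1-C6 rises to a double bond, C8-C1 drops to a single bond and C6-C7 drops to a single bond. C8 becomes the new stereocentre, and C6 keeps its group, with its double bond now to C1. Read without the numbers on the atoms, the two sides have one constitution and opposite hands at the stereocentre: the product is the mirror image of the reactant. A chemist holding one hand of this compound asks one thing: how high is the barrier to this hop?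

Energies are electronic, at B3LYP-D3(BJ)/def2-SVP; the barrier is counted from the minimum at the reactant end of the path; each number in a solvent rests on single points at the gas-phase geometries and is set against the gas phase; 0.5 kcal/mol or less counts as about the same. The calculation gives the hop a barrier of 14.2 kcal/mol in the gas phase. Acetonitrile lowers the barrier by 0.3 kcal/mol in the conductor-like model and lowers it by 0.3 kcal/mol in SMD: both count as about the same as in the gas phase. Toluene lowers the barrier by 0.1 kcal/mol in the conductor-like model and lowers it by 0.1 kcal/mol in SMD: both count as about the same as in the gas phase. In the conductor-like model the barrier comes out about the same in acetonitrile and in toluene: 0.2 kcal/mol apart. By charge is meant the IAO charge. The labelled atoms are the ring carbons C1, C4, C6, C7 and C8 and the silicon Si9 of the silyl group; at them Si9-C8 forms, Si9-C4 breaks, C4-C7 rises to a double bond, C1-C6 rises to a double bond, C8-C1 drops to a single bond and C6-C7 drops to a single bond. The labelled atoms bear about as much charge, whatever its sign, at the transition state as at the reactant end of the path. Of every 100 steps computed alike whose labelled atoms bear about as much charge, signs aside, at the transition state, acetonitrile in the conductor-like model lowers the barrier in 48, leaves it about the same in 35 and raises it in 17: this step is one of the 35 with about the same barrier; in SMD acetonitrile leaves this step's barrier about the same.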